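`COC[C:7]#[N+:4][S-:1].COC(=O)[C:8]#[N:2]`

Two bonds to make, C7-N2 and S1-C8, and none to break outright, in `COC[C:7]#[N+:4][S-:1].COC(=O)[C:8]#[N:2]>>COC[c:7]1[n:4][s:1][c:8](C(=O)OC)[n:2]1`.

The step drawn here, read from left to right, is a 1,3-dipolar cycloaddition of a nitrile sulfide to a cyano group.

The nitrile sulfide on the left is a chain of three heavy atoms, C7, N4 and S1, with a triple bond at C7-N4. S1 is the terminal atom, bonded to N4 alone, and it has the formal minus charge, while N4 has the formal plus. C7 carries a methoxymethyl group, attached through its methylene carbon. The other molecule on the left is a methyl ester with a cyano group on its carbonyl carbon. C8 is the cyano carbon, triple-bonded to N2, and N2 is terminal, with no further substituent.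

The right side is one molecule with no formal charges, a five-membered ring made of one sulfur, two nitrogens and two carbons. Its atoms run C7, N4, S1, C8, N2 and back to C7. The new bond C7-N2 joins the carbon of the nitrile sulfide to the cyano nitrogen, and the new bond S1-C8 joins its sulfur to the cyano carbon. C7-N4 is a triple bond on the left and a ring bond on the right, and the same is true of N2-C8.

Reaction energies are differences between the separate, relaxed molecules of the two sides; the comparison is of electronic energies in the gas phase; both levels are run on one set of geometries, from B3LYP-D3(BJ)/def2-SVP.

For this step the calculation gives a reaction energy of -58.5 kcal/mol at M06-2X/def2-TZVP and of -63.4 kcal/mol at ωB97M-V/def2-TZVP, a shift of -4.9 kcal/mol.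

Among the 68 steps counted for this class, the shift has its median at -5.0 kcal/mol; -5.7 kcal/mol to -4.2 kcal/mol holds eight of ten; not among those counted, this step lies inside that span.

For a further step of this class, the reaction energy at ωB97M-V/def2-TZVP is estimated as the one at M06-2X/def2-TZVP less 5.0 kcal/mol, allowing 0.8 kcal/mol, that span's farthest reach from its median; such a margin covers the move from one level to the other and says nothing of the error left at the second.

Worked on this step, -58.5 kcal/mol less 5.0 kcal/mol makes -63.5 kcal/mol; at ωB97M-V/def2-TZVP the calculation gives -63.4 kcal/mol; the two values lie 0.1 kcal/mol apart, inside the margin; without the median shift the two values lie 4.9 kcal/mol apart.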